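`C[Si](C)(C)c1cc[c:6]([C:5](=O)[N:2]=[N+:3]=[N-:1])cc1`

We have three bonds to settle on this board: C6-N2 has to form, and C6-C5 and N2-N3 have to break. Here is the step as drawn: `C[Si](C)(C)c1cc[c:6]([C:5](=O)[N:2]=[N+:3]=[N-:1])cc1>>C[Si](C)(C)c1cc[c:6]([N:2]=[C:5]=O)cc1.[N:3]#[N:1]`. As drawn, from left to right, this step is a Curtius rearrangement.

Let us read the left side slowly. In `C[Si](C)(C)c1cc[c:6]([C:5](=O)[N:2]=[N+:3]=[N-:1])cc1` the ring carbon C6 carries the carbonyl carbon C5, C5 carries N2, and the azide chain runs on from N2 through N3 to N1. The trimethylsilyl group stands para to C6 and is drawn alike on both sides. Now the right side. In `C[Si](C)(C)c1cc[c:6]([N:2]=[C:5]=O)cc1` the ring carbon C6 is bonded to N2, and N2 is bonded to C5, which keeps its oxygen. C5-N2 rises to a double bond across the arrow, and N3-N1 rises to a triple bond. The atoms N3 and N1 leave as `N#N`, a molecule of dinitrogen. C6 has traded C5 for N2 as its neighbour, and the nitrogen chain has lost its two outer atoms.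

We need our conventions on the board before we walk the path. Unless something else is named, an energy here is an electronic energy at B3LYP-D3(BJ)/def2-SVP in the gas phase, and a barrier is counted from the minimum at the reactant end of the path. Alongside the lengths, the bond orders are of Wiberg's kind, in the IAO basis.

Our walk opens with C6-N2, C6-C5 and N2-N3 in view: at 1% of the stretch of the path in which the bonds change the electronic energy at B3LYP-D3(BJ)/def2-SVP in the gas phase is 16.8 kcal/mol above the minimum at the reactant end of the path, with C6-N2 at 2.36 Å (bond order 0.02), C6-C5 at 1.52 Å (0.94), N2-N3 at 1.34 Å (1.32).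

Where does the transition state lie? The transition state lies at 22% of the stretch of the path in which the bonds change, and judged by how far the bond changes have come, the transition state is early. The climb to that saddle point comes out as a barrier of 40.8 kcal/mol in electronic energy above the minimum at the reactant end of the path at B3LYP-D3(BJ)/def2-SVP in the gas phase. Beside it on the board we write a barrier of 31.8 kcal/mol in electronic energy above the minimum at the reactant end of the path at ωB97M-V/def2-TZVP//B3LYP-D3(BJ)/def2-SVP in the gas phase.

Do the three bonds change together or one after the other? Along the path C6-N2 lags behind N2-N3, and along the path C6-C5 lags behind N2-N3. Each bond has its own mark on the stretch: N2-N3 reaches half of its change at 17% of the stretch of the path in which the bonds change, C6-N2 reaches half of its change at 44% of that stretch, and C6-C5 reaches half of its change at 44% of that stretch.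

Next we look at C6, with N2 on one side and C5 on the other: at 74% of the stretch of the path in which the bonds change the electronic energy at B3LYP-D3(BJ)/def2-SVP in the gas phase is 15.8 kcal/mol below the minimum at the reactant end of the path, with C6-N2 at 1.47 Å (bond order 0.90), C6-C5 at 1.97 Å (0.12), N2-N3 at 2.55 Å (0.01). The point at 74% of that stretch is not the path's end: its energy stands 30.4 kcal/mol above the minimum at the product end of the path. For the whole step, the calculation gives a reaction energy of -46.2 kcal/mol in electronic energy between the minima at the two ends of the path at B3LYP-D3(BJ)/def2-SVP in the gas phase. With the geometries unchanged, a better level, ωB97M-V/def2-TZVP, gives this step a reaction energy of -54.3 kcal/mol.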